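The forecaster had the two drawn molecules, the list of bonds that change, and the method to be used. It had no geometry and no energy. What the drawings show is quickly told: partner A is `CC(C)[CH3:4]`, which bears C4 and H4, and partner B is `[O:3]=[CH:7]O`, which bears O3 and C7. The whole change reads `O[CH:7]=[O:3].CC(C)[CH3:4]>>CC(C)[CH2:4][CH:7](O)[OH:3]`. A methyl carbon of the alkane, C4, hands its hydrogen H4 to the carbonyl oxygen O3, and C4 is joined to the carbonyl carbon C7. In bond terms, C7-C4 forms, O3-H4 forms and C4-H4 breaks, while C7-O3 drops to a single bond. The product `CC(C)[CH2:4][CH:7](O)[OH:3]` carries two hydroxyl groups on C7. The four reacting atoms close a ring of four at the transition state.

From this the forecaster reasoned toward a height. It thought the methyl carbon-hydrogen bond to be strong and unpolarised, so that it should have no inclination to release its hydrogen in either ionic sense. The forecaster argued that the hydroxyl group on the acid feeds electron density toward the carbonyl carbon, which should leave that carbon a poorer acceptor than the carbon of a plain aldehyde. The travelling hydrogen was expected to pass through a spot where it is poorly bound to both its old and its new neighbour. The forecaster pictured the incoming carbon pushing against the filled pi system of the carbonyl group. The branched rest of the alkane, in the forecaster's view, would give scant help. The forecaster concluded that the barrier should lie beyond what heating can reach.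

On geometry, the forecaster expected the new carbon-carbon bond to be partly made at the top of the hill, and it expected the hydrogen to sit roughly midway between carbon and oxygen. The forecaster assumed a mildly energy-releasing reaction with all changes partly developed, so the transition state should be central.

Now to the optimised saddle point, starting with its shape. The carbon-carbon contact comes out as a C7-C4 distance of 2.03 Å at the transition state, against a C7-C4 distance of 1.54 Å at the product end of the path. The blind forecast of 2.15 Å for C7-C4 at the transition state is 0.12 Å longer than the calculated value and counts as a hit. The hydrogen in flight has an O3-H4 distance of 1.28 Å and a C4-H4 distance of 1.41 Å. For the oxygen side of that pair, the forecast of 1.30 Å for O3-H4 is 0.02 Å longer than the calculated value and counts as a hit. The vibration that carries the system over the top has a single imaginary frequency of 2144i cm-1. In that motion C4-H4 makes up 57% of the stretching of the three forming and breaking bonds in the imaginary mode, and O3-H4 makes up 43% of the stretching of the three forming and breaking bonds in the imaginary mode.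

Before asking how far each bond has come, a word on terms: by bond order is meant the Wiberg bond order in the IAO basis, by charge the IAO charge. For the bond being given up, C4-H4 stands at 69% of its change in bond order at the transition state. On the forming side, C7-C4 stands at 43% of its change in bond order, and O3-H4 stands at 36% of its change in bond order. The carbonyl bond itself appears as C7-O3 with a bond order of 1.18. Across the set, the three forming and breaking bonds have made 49% of their change in bond order on average. As to where that puts the saddle point along the way, the blind forecast that the transition state would be central holds: the saddle point is central.

Some electron density moves between the molecules as well: partner A has given up 0.19 e of charge at the transition state. The hydrogen carries a charge of 0.14 e on H4 at the reactant end of the path and a charge of 0.35 e on H4 at the transition state. The oxygen that receives it has a charge of -0.43 e on O3 at the reactant end of the path and a charge of -0.62 e on O3 at the transition state.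

That leaves the cost. The convention for the energies is this: barriers are counted from the separated molecules; unless something else is named they are given in electronic energy, in the gas phase, at B3LYP-D3(BJ)/def2-SVP. Bending each molecule into its shape at the saddle point has a price, and the electronic distortion energy of partner A at B3LYP-D3(BJ)/def2-SVP in the gas phase, 36.4 kcal/mol, is larger than that of partner B, 20.2 kcal/mol. Between the two bent molecules the analysis finds an electronic interaction energy of 21.5 kcal/mol between the two distorted partners at the transition state at B3LYP-D3(BJ)/def2-SVP in the gas phase. Two other functionals were tried on the same geometries. One of them yields a 78.9 kcal/mol barrier in electronic energy above the separated molecules at M06-2X/def2-TZVP//B3LYP-D3(BJ)/def2-SVP in the gas phase. The other yields an 80.1 kcal/mol barrier in electronic energy above the separated molecules at ωB97M-V/def2-TZVP//B3LYP-D3(BJ)/def2-SVP in the gas phase. At the level of the geometry itself the climb is a 78.0 kcal/mol barrier in electronic energy above the separated molecules at B3LYP-D3(BJ)/def2-SVP in the gas phase. Set against this number, the blind forecast of 76.0 kcal/mol for the barrier in electronic energy above the separated molecules at B3LYP-D3(BJ)/def2-SVP in the gas phase lies 2.0 kcal/mol under the calculated value and counts as a hit.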